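`COC(=O)[C:3]1=[CH:9]C[CH:4]=[CH:7]1.FC(F)(F)[CH:6]=[O:8]>>COC(=O)[C:3]1=[CH:7][C@@H:4]2C[C@H:9]1[C@@H:6](C(F)(F)F)[O:8]2`

`C[C:3]1=[CH:9]C[CH:4]=[CH:7]1.FC(F)(F)[CH:6]=[O:8]>>C[C:3]1=[CH:7][C@@H:4]2C[C@H:9]1[C@@H:6](C(F)(F)F)[O:8]2`

Read from left to right, both reactions drawn here are of one class: each is a hetero-Diels-Alder reaction of a diene with a heterodienophile.

Both reactions use the same aldehyde, trifluoroacetaldehyde, with its C6-O8 double bond and a trifluoromethyl group on C6. Both also use the same kind of diene, a cyclopentadiene ring: C3 is double-bonded to C9, C7 is double-bonded to C4, and C3 and C7 are joined by a single bond. The ring methylene sits between the two ends of the diene, C9 and C4. The bond work is shared as well. C9-C6 forms and C4-O8 forms, so the aldehyde carbon binds one end of the diene and the aldehyde oxygen binds the other. No bond breaks outright. C6-O8 drops to a single bond, C9-C3 drops to a single bond, C7-C4 drops to a single bond, and C3-C7 rises to a double bond. The one change sits on C3: the methoxycarbonyl member carries a methoxycarbonyl group there, and the methyl member carries a methyl group. C3 takes no new bond itself. It is an inner carbon of the diene, directly next to C9, which takes the new bond to C6. The products are bicyclic: a six-membered ring of C9, C3, C7, C4, O8 and C6, spanned by the ring methylene between C9 and C4. The varied group stands on the new C3-C7 double bond, and the trifluoromethyl group stands on C6, next to the ring oxygen.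

Both kinds of energy are asked on one set of geometries, optimised at B3LYP-D3(BJ)/def2-SVP, with the harmonic frequencies from there; the barriers are told at B3LYP-D3(BJ)/def2-SVP, in the gas phase, all of them; no lower barrier is named where the two lie within 1.0 kcal/mol; the two barriers have one kind of zero: the separated molecules; 298.15 K and 1 atm, ideal gas, are the conditions of the free energies; the free energy, unlike the electronic energy, counts that two separate molecules give up free motion to reach one saddle point.

For the methoxycarbonyl member the barrier in electronic energy is 8.8 kcal/mol, for the methyl member it is 5.6 kcal/mol, a gap of 3.2 kcal/mol with the methyl member as the lower.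

In free energy the calculation gives 24.4 kcal/mol for the methoxycarbonyl member and 20.8 kcal/mol for the methyl member; the methyl member's is the lower by 3.6 kcal/mol.

From electronic energy to free energy the methoxycarbonyl member's barrier moves by +15.6 kcal/mol and the methyl member's by +15.2 kcal/mol; taken as the methyl member's barrier less the methoxycarbonyl member's, the gap is -3.2 kcal/mol in electronic energy and -3.6 kcal/mol in free energy, a move of 0.4 kcal/mol.

Over 509 counted pairs, made of 516 reactions of this class, a single barrier moves by a median of 15.2 kcal/mol, the gap of a pair by a median of 0.4 kcal/mol, signs left aside; eight of ten gaps keep within 0.7 kcal/mol; 357 of the pairs have a gap that is called in electronic energy: in free energy the order is kept in 325 of these, turned round in none and too close to call in 32; this pair is among those counted.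

Turning to a further pair of the class, the gap in free energy is estimated as the gap in electronic energy, plus or minus 0.7 kcal/mol in eight cases of ten; a barrier by itself moves by 15.2 kcal/mol in the median, at least twice as far as a gap (0.4 kcal/mol); what is counted is how the change of the kind of energy carries through a pair, not the error of the harmonic treatment.

This pair's gap moves by 0.4 kcal/mol, within the 0.7 kcal/mol that eight of ten keep; the pair's order holds: the methyl member has the lower barrier in electronic energy and in free energy.

How often such an estimate holds was counted on some computed cases of the class; for further cases it may hold less often.

The members are compared by their exo transition states, and the endo ones are left out.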